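`c1(Cl)c(c(Cl)ccc1)[CH2:4]n1c2cc(Cl)ccc2nc1O.O=C1[N:2](C(=O)c2ccccc12)[O:7]`

We have a C4-H4 bond to break and an H4-O7 bond to make, so we put the whole step on the board: `c1(Cl)c(c(Cl)ccc1)[CH2:4]n1c2cc(Cl)ccc2nc1O.O=C1[N:2](C(=O)c2ccccc12)[O:7]>>Clc1c([CH:4]n2c(O)nc3c2cc(Cl)cc3)c(ccc1)Cl.c12C(=O)[N:2](C(c1cccc2)=O)[OH:7]`. Reading across, C4-H4 breaks and H4-O7 forms. The drawing shows a hydrogen atom transfer to the phthalimide N-oxyl radical.

Now the neighbours. In the substrate, C4 carries two hydrogens, H4 among them, and stands between a ring nitrogen of the fused ring system and a benzene ring with chlorine on both carbons next to the point of attachment. In the phthalimide oxyl, O7 is bonded to N2 alone, and N2 sits in a five-membered ring between two carbonyl groups. In the product of that partner, O7 carries the former H4.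

Three questions go on the board. How stretched is C4-H4 at the saddle point? How close has H4 come to O7 there? And N2-O7, drawn as a single bond on both sides: does its length respond?

We begin with C4-H4 at 1.09 Å at the start of the path. The saddle point has lengths of 1.21 Å for H4-O7 and 1.36 Å for C4-H4. On the other side of the step we write H4-O7 measuring 0.97 Å at the path's end. The oxyl's own bond shows an N2-O7 separation of 1.25 Å at the path's reactant end, N2-O7 measuring 1.32 Å at the saddle point and N2-O7 measuring 1.37 Å at the end of the path.

Now the energies: gas-phase free energy (low modes after Grimme, 1 atm and 298 K) is meant, counted from the complex of both partners. A neural network potential named OrbMol v2 gave geometries and energies. The potential mimics ωB97M-V with def2-TZVPD. A small network taught on related steps at the potential's target DFT level corrected the electronic energies. How high is the climb? On the board goes an activation barrier of 22.9 kcal/mol. And where do the products lie? Beside it we write an energy change of 8.6 kcal/mol between the minima at either end, the products lying together as one complex. One arrangement and conformer of the partners was followed, and a lower one is not ruled out. The correction enters the electronic energy only, and the thermal terms are the potential's own.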